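`N#C[C:5]#[N+:7][O-:4].COc1ccc(S(=O)(=O)[C:8]#[N:9])cc1`

Notes on this step, for later me. The ring to keep in view has five atoms: C5, N7, O4, C8 and N9. C5, N7 and O4 form one chain in the first partner; C8 and N9 belong to the second. The whole step as drawn: `N#C[C:5]#[N+:7][O-:4].COc1ccc(S(=O)(=O)[C:8]#[N:9])cc1>>COc1ccc(S(=O)(=O)[c:8]2[o:4][n:7][c:5](C#N)[n:9]2)cc1`. The step drawn here, read from left to right, is a 1,3-dipolar cycloaddition of a nitrile oxide to a cyano group.

Two cyano groups appear on the left. The one that reacts is C8 and N9, with C8 joined to the sulfur of a sulfonyl group; that sulfur also carries a benzene ring with a methoxy group opposite it. The other cyano group hangs on C5 and is drawn the same on both sides. Two new bonds close the ring: C5-N9 and O4-C8. C5-N7 and N9-C8 are drawn as triple bonds on the left and stand in the new ring on the right. Going round that ring in the product: C8, O4, N7, C5, N9, and back to C8, with the sulfonyl group on C8 and the cyano group on C5. The drawing leaves open how high the way there is, where along it the transition state lies, and how the two new bonds change relative to each other, so those are what I want from the calculation.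

The ground rules for the numbers: what follows is electronic energy at B3LYP-D3(BJ)/def2-SVP in the gas phase, with each barrier counted from the complex of the two partners, wherever nothing else is named. The bond orders are of Wiberg's kind, in the IAO basis and the charges are IAO charges.

The atom pairs to look at are C5 with N9 and O4 with C8. 25% into the stretch of the path in which the bonds change, the electronic energy at B3LYP-D3(BJ)/def2-SVP in the gas phase stands at 16.6 kcal/mol above the complex of the two partners; C5-N9 is 2.07 Å long (bond order 0.27), O4-C8 is 2.27 Å long (0.18). Where does the transition state lie? The transition state is reached at 29% of the stretch of the path in which the bonds change. For the climb the calculation gives a barrier that comes to 16.7 kcal/mol in electronic energy above the complex of the two partners at B3LYP-D3(BJ)/def2-SVP in the gas phase. Beside it stands a barrier that comes to 18.4 kcal/mol in electronic energy above the complex of the two partners at ωB97M-V/def2-TZVP//B3LYP-D3(BJ)/def2-SVP in the gas phase.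

How far have the two forming bonds come at that saddle point? The two forming bonds have made 22% of their change in bond order at the transition state, on average: by that measure (under 40% early, over 60% late) it is early; where it lies on the way, in per cent of the stretch, is another measure. Do C5-N9 and O4-C8 change together or one after the other? Along the path C5-N9 changes before O4-C8. Bond by bond, C5-N9 is half changed at 46% of the stretch of the path in which the bonds change, and O4-C8 is half changed at 65% of that stretch. Along the path the bonds change in one stage.

Look at C5-N9 and O4-C8 once more. 99% into the stretch of the path in which the bonds change, the electronic energy at B3LYP-D3(BJ)/def2-SVP in the gas phase stands at 37.2 kcal/mol below the complex of the two partners; C5-N9 is 1.40 Å long (bond order 1.17), O4-C8 is 1.43 Å long (1.05). The path goes on beyond the point at 99% of that stretch: the energy there is still 8.3 kcal/mol above the minimum at the product end of the path. The step comes with a reaction energy of -45.5 kcal/mol in electronic energy between the minima at the two ends of the path at B3LYP-D3(BJ)/def2-SVP in the gas phase.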